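`CC(C)[C:4]#[N+:6][O-:3].CS[C:8](C)=[CH2:1]>>CS[C@@:8]1(C)[O:3][N:6]=[C:4](C(C)C)[CH2:1]1`

`CC(C)[C:4]#[N+:6][O-:3].C[C:8](F)=[CH2:1]>>CC(C)[C:4]1=[N:6][O:3][C@@:8](C)(F)[CH2:1]1`

The two reactions drawn here belong to one class: read from left to right, each is a 1,3-dipolar cycloaddition of a nitrile oxide to an alkene.

One thing changes between the two drawings: C8 of the alkene carries a methylthio group in the methylthio member and a fluoro group in the fluoro member. That group sits directly on a reacting atom: C8 takes on a new bond to O3. The other partner is the same molecule in both reactions, a nitrile oxide with an isopropyl group on C4. There C4 is linked to N6 and N6 to O3, with a formal positive charge on N6 and a formal negative charge on O3. In the alkene, a terminal methylene carbon, C1, is double-bonded to C8, which also holds a methyl group. Two bonds form, C4-C1 and O3-C8. No bond is drawn as breaking. C1-C8 drops to a single bond, and C4-N6 goes from the triple bond of the drawing to a double bond. Each product holds a five-membered ring, running C8, O3, N6, C4, C1 and back to C8, with no formal charges left. The isopropyl group stays on C4. C8 ends up as a ring carbon with four different groups: O3, C1, the methyl group and the varied group. Each product is drawn as a single mirror form.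

Either member's barrier starts from the separated molecules; two barriers that lie 1.0 kcal/mol or less apart count as too close to call; all barriers here come from one level, B3LYP-D3(BJ)/def2-SVP, in the gas phase; both kinds of energy rest on the geometries computed at B3LYP-D3(BJ)/def2-SVP, and the harmonic frequencies are computed there too; a free energy here means 298.15 K and an ideal gas at 1 atm for every molecule; the free energy, unlike the electronic energy, counts that two separate molecules give up free motion to reach one saddle point.

For the methylthio member the barrier in electronic energy is 5.6 kcal/mol, for the fluoro member it is 9.8 kcal/mol, a gap of 4.2 kcal/mol with the methylthio member as the lower.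

The barriers in free energy are 19.1 kcal/mol for the methylthio member and 22.6 kcal/mol for the fluoro member, a gap of 3.5 kcal/mol with the methylthio member as the lower.

The barriers move by +13.5 kcal/mol for the methylthio member and by +12.8 kcal/mol for the fluoro member between electronic energy and free energy; taken as the fluoro member's barrier less the methylthio member's, the gap is +4.2 kcal/mol in electronic energy and +3.5 kcal/mol in free energy, a move of 0.7 kcal/mol.

Over 781 counted pairs, made of 884 reactions of this class, a gap moves by 0.4 kcal/mol in the median where a barrier moves by 13.0 kcal/mol (sizes alone), and by 0.8 kcal/mol or less in eight pairs of ten; 445 of the pairs have a gap that is called in electronic energy: in free energy the order is kept in 367 of these, turned round in none and too close to call in 78; the count takes in this pair too.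

Should a further pair of this class come up, take the gap in electronic energy as the estimate of the gap in free energy, usually to within 0.8 kcal/mol; a single barrier is another matter: its median move, 13.0 kcal/mol, is at least twice the gap's, 0.4 kcal/mol; these numbers leave aside how near the harmonic treatment comes to the truth.

Here the gap moves by 0.7 kcal/mol, which is within the allowance of 0.8 kcal/mol; the pair's order holds: the methylthio member has the lower barrier in electronic energy and in free energy.

How often such an estimate holds was counted on some computed cases of the class; for further cases it may hold less often.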